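Start with these structures on the board: `C=[CH:2]C` and `N=[C:10]=[N:13][CH:1]=[CH2:3]` open the first reaction, and `C[C:6](O)=[O:8]` and `N[N:4]=[CH2:12]` open the second reaction. What do you see on the left of the first reaction? The hydrocarbon is propene. Its middle carbon, C2, has a double bond to a methylene end, a single bond to a methyl group and a bond to the hydrogen H2. Beside it stands a carbodiimide with a vinyl group on one nitrogen. Read it along the chain: a nitrogen with one hydrogen on it, a double bond to C10, a double bond from C10 to N13, a single bond from N13 to C1, and a double bond from C1 to the methylene end C3. Now take the starting structures of the second reaction. Acetic acid has C6 at its centre: C6 bears a methyl group and a hydroxyl group, and a double bond joins it to O8. Beside it stands an imine, in which the methylene carbon C12 has a double bond to N4, and N4 bears an amino group.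

Now go to the right of each arrow: the first reaction ends in `[H]/N=[C:10](/[N:13]=[CH:1]\[CH3:3])[C:2](=C)C`, and the second reaction ends in `C[C:6]1(O)[O:8][CH2:12][N:4]1N`. Follow the atoms of propene and the carbodiimide. H2 has moved from C2 to C3, so C2-H2 breaks and C3-H2 forms. C2 has a new neighbour in C10, and C10-C2 forms. Along the chain, C10-N13 drops to a single bond, C1-N13 rises to a double bond and C3-C1 drops to a single bond. The nitrogen with its hydrogen stays on C10 through its double bond. C2 keeps the methyl group and the double bond to the methylene end. C3 is now a methyl carbon on C1, and C10 carries three neighbours: the nitrogen with its hydrogen, N13 and C2. The drawn product has no ring, yet at the transition state the reacting atoms form a ring of six atoms, running through C2, H2, C3, C1, N13 and C10.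

Turn to the acid and the imine. Here C6-N4 forms and O8-C12 forms. C6-O8 drops to a single bond, and C12-N4 drops to a single bond. C6, O8, C12 and N4 now make up a ring of four atoms in the drawn product. C6 keeps its methyl group and its hydroxyl group, N4 keeps its amino group, and C12 stands as a methylene carbon between O8 and N4. At the transition state the reacting atoms form a ring of four atoms as well. Every hydrogen in the second reaction stays on the atom that carried it at the start.

Where are the two reactions alike? In each, two bonds form, and one carbon-nitrogen double bond of the starting structures ends as a single bond. In much else the drawings part. The first reaction builds a carbon-carbon bond and a bond from carbon to hydrogen; the second reaction builds a carbon-nitrogen bond and a carbon-oxygen bond. The first reaction starts from a hydrocarbon and a carbodiimide and ends in an open chain; the second reaction starts from a carboxylic acid and an imine and ends in a ring. Set the travelling hydrogen of the first reaction beside the new ring of the second reaction, and note that one or more of the bonds that form or break in the first reaction end at a hydrogen atom, in the second reaction none does; both start from two molecules and end as one; the two are paired because their electronic barriers lie within 5.0 kcal/mol, their heavy atoms within three, they share no molecule and are not of one class.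

Back on the drawings, the hydrogens of the first reaction sit on the methyl group and the two alkene carbons of propene, on the end nitrogen and on the vinyl group of the carbodiimide; those of the second reaction sit on the methyl group and the hydroxyl group of acetic acid, on the methylene carbon and on the amino group of the imine. Each barrier is counted from the separated molecules; all stand at ωB97M-V/def2-TZVP on geometries from B3LYP-D3(BJ)/def2-SVP in the gas phase. Zero-point and thermal terms come from a frequency calculation at B3LYP-D3(BJ)/def2-SVP, at 298.15 K. From electronic energy to free energy, the first reaction's barrier in kcal/mol reads 46.2 (electronic energy), 46.3 (zero-point energy added), 45.1 (enthalpy), 59.1 (free energy, harmonic, 1 atm), 57.2 (free energy, low modes after Grimme, 1 M). For the second reaction, in kcal/mol: 51.0 in electronic energy, 52.9 with zero-point energy, 51.7 as an enthalpy, 65.8 as a free energy (harmonic, 1 atm), 63.8 as a free energy (low modes after Grimme, 1 M). Moving the standard state from 1 atm to 1 M lowers both free-energy barriers by 1.9 kcal/mol at 298.15 K (RT ln 24.46): in each reaction two molecules become one saddle point. What is left of the last step once the standard state is set aside, about +0.1 in the first reaction and about -0.1 kcal/mol in the second, is the low modes' treatment after Grimme.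

In electronic energy the second reaction's barrier is the higher by 4.8 kcal/mol, in free energy (low modes after Grimme, 1 M) by 6.6 kcal/mol: the gap has grown by 1.8 kcal/mol. Zero-point energy gives -1.8, the step to enthalpy 0.0, the step to free energy -0.1 and the last step +0.1 kcal/mol to the first reaction's barrier less the second's; a plus raises the first reaction's barrier against the second's. No other step moves the gap as far as zero-point energy does; in 57 of every 100 pairs of this kind (a hydrogen at the changing bonds in one reaction alone; both from two molecules to one) chosen as this one is, computed alike, in which one step leads at all, the same step leads. Zero-point energy shifts the first reaction's barrier by +0.1 and the second reaction's by +1.9 kcal/mol; the lower of the two steps is the first reaction's.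

In the drawing, C2-H2 sits on the middle carbon of propene, the carbon that also carries the methyl group. The drawings show ten bonds to hydrogen at the start of the first reaction and eight at the start of the second. The first reaction has ten modes above 2,500 cm-1 in the two separate molecules and nine at the saddle point; the second has eight and eight; in both the first count equals the number of bonds to hydrogen atoms; C2-H2, the one bond to hydrogen that breaks in the first reaction, stands beside one such mode that is missing at its saddle point; the second reaction has no bond to hydrogen that breaks and keeps every such mode. The first reaction's zero-point step has -4.6 from the modes above 2,500 cm-1 and +4.7 kcal/mol from all other modes together, the second's 0.0 and +1.9 kcal/mol: the part of the modes above 2,500 cm-1 is the lower in the first reaction. In the first reaction all other modes together give back about what the modes above 2,500 cm-1 take. In this pair, as in 67 of 100 of its kind, the lower zero-point step is that of the reaction with a hydrogen among the atoms whose bonds form or break; here every pair of the kind is counted, whichever step leads, and only the two zero-point steps are compared.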